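The bonds to look for in `c1ccc([C:3]2=[CH:5][CH:7]=[CH:4]C[CH2:9]2)nc1>>c1ccc([C:3]2=[CH:9]C[CH2:4][CH:7]=[CH:5]2)nc1` are H9-C4, which forms, and H9-C9, which breaks. As drawn, from left to right, this step is a [1,5]-sigmatropic hydrogen shift.

I read the left side the way I would read any drawing on a lab notebook page. It is a six-membered carbon ring, a cyclohexadiene, with a pyridine ring hanging off it. Going round the ring, the atoms are C3, C5, C7, C4, an unlabelled methylene carbon, C9, and back to C3. The two double bonds on the left are C3-C5 and C7-C4, and C5-C7 is the single bond between them. C9 is a methylene carbon too, and H9 is one of its two hydrogens.

Now the job itself. H9 starts on C9 and ends on C4. Counted along the chain C9, C3, C5, C7, C4, that is a trip across five carbons. The other way round the ring, C9 and C4 are both joined to the unlabelled methylene carbon, which keeps its two hydrogens and its two single bonds on both sides of the arrow. The double bonds have to shift in the same step. C9-C3 rises to a double bond and C5-C7 rises to a double bond. C3-C5 drops to a single bond and C7-C4 drops to a single bond.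

Next, what sits at these atoms. The pyridine ring stands on C3, joined through the carbon next to its nitrogen, which puts that nitrogen two bonds from C3. C3 is the one ring carbon that carries no hydrogen. It is a direct neighbour of C9, the carbon that gives up H9. From C4, the carbon that takes up H9, C3 lies three bonds away in either direction round the ring. C5 and C7 carry one hydrogen each on both sides. C4 carries one hydrogen on the left and two on the right, and C9 carries two on the left and one on the right. On the left the pyridine ring sits at an end of the diene; on the right it sits on an inner diene carbon, with C3 double-bonded to C9 in place of C5.

Counted from the minimum at the reactant end of the path, the energies are electronic, at B3LYP-D3(BJ)/def2-SVP in the gas phase; how far a bond has come is measured by the share made of its change in Wiberg bond order from end to end of the path. 44.4 kcal/mol is the barrier, +1.9 kcal/mol the reaction energy. At the saddle point H9-C4 measures 1.51 Å (bond order 0.44) and H9-C9 measures 1.52 Å (bond order 0.43). The 508 steps of its class, computed alike, have a median of 49% for how far the two forming and breaking bonds have come at the saddle point, and eight of ten lie between 47% and 51%; here it is 51% on the mean: this step lies at the upper edge of that span, within a point of its end. Up to a reaction energy of -3.4 kcal/mol, their median, these steps make up the half with the lower reaction energies, with saddle points at a median of 49%; the other half at 50%: within a point of each other: in this class the two halves do not part; this step is of the half with the higher reaction energies. Three classes computed alike, in the order of their median reaction energies, each with that median and with the median of how far the bonds have come at its saddle points: 67 steps of the kind an allylboration of an aldehyde: -36.4 kcal/mol, 38%; 2,117 steps of the kind a Claisen-type [3,3]-sigmatropic rearrangement of an allyl vinyl or allyl aryl ether, sulfide or amine: -16.3 kcal/mol, 44%; this step's own class, 508 steps: -3.4 kcal/mol, 49%. Eight of ten or more of the steps of this step's class keep within 2 points of its median; allow for as much on a next step of the class.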